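The groups next to the metal stand in the step itself: `[Rh+2:6]<-1<-2<-3<-4([O:5]C(=[O:1])C)(<-[n:3]5c(nc(cc5-c5[cH:4]ccs5)C(F)(F)F)SCC(O)=O)<-[cH]5[cH-]1[cH]4[cH]3[cH]52>>[Rh+2:6]<-1<-2<-3<-45(<-[O:5]=C([OH:1])C)(<-[n:3]6c(cc(C(F)(F)F)nc6SCC(O)=O)-c6[c:4]5ccs6)<-[cH]5[cH]4[cH-]1[cH]3[cH]25`. The ligands of Rh6 at the start include cyclopentadienyl and acetate, and the pyrimidine nitrogen N3 holds Rh6 as well. The acetate sits on Rh6 through O5 only, its other oxygen O1 stays off the metal, and the pyrimidine carries a thiophene ring whose carbon C4 bears H4. At the start C4 is within reach of Rh6, a contact that is not drawn. In the drawing Rh6-C4 and H4-O1 form while C4-H4 breaks. What happens here is a carbon-hydrogen cleavage at rhodium in which a bound carboxylate takes the hydrogen. The whole is a singly charged cation, taken without a counterion. Behind both energies and geometries stands OrbMol v2 (a neural network potential).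

A forecaster saw the kind of step, the drawing and a short note on the start, and no number. It judged the start well organised, with O1 aimed at H4 and the thiophene ring already turned toward the metal, so that the barrier had to pay for the proton transfer only and ought to stay modest. It reasoned that an unsubstituted cyclopentadienyl ring and an electron-poor pyrimidine bearing trifluoromethyl left the cationic rhodium hungry for electrons, while an electron-rich thiophene carbon with a fairly acidic hydrogen and acetate as a good internal base helped the cleavage further. For the saddle point it pictured the proton early to central on its way, with the metal-carbon bond almost formed, as that contact was taken to develop before the proton left. It credited the end with a strong rhodium-aryl bond in a five-membered metallacycle, yet it judged that neutral acetic acid held through O5 gave back much of that gain, and it looked for only a slight release of energy.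

OrbMol v2 aims to copy ωB97M-V/def2-TZVPD; a small network trained at that level on like steps corrected the electronic energies. Zero-point energy is not part of the electronic energies, and a hydrogen moves in this step. Barriers start from the first minimum, as gas-phase electronic energy. The step takes a climb of 5.2 kcal/mol to the saddle point. The barrier is that of one starting conformer. The barrier starts from the form with one free carboxylate arm, not from the chelate. For the barrier the forecast came to 9.0 kcal/mol, 3.8 kcal/mol too high. The step ends 18.1 kcal/mol below its start. The forecast of -3.0 kcal/mol for the end minus the start was 15.1 kcal/mol too high.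

The distances follow the bonds of the drawing. Rh6-C4 is 2.22 Å in the transition state, against 2.51 Å at the start and 2.02 Å at the end. On Rh6-C4 at the saddle point the forecaster offered 2.17 Å, which is 0.05 Å too short. C4-H4 goes from 1.08 Å at the start to 1.26 Å at the transition state. For C4-H4 in the transition state the forecast was 1.33 Å, 0.07 Å too long. At the transition state Rh6-O5 reads 2.05 Å; it is 2.02 Å at the start and 2.13 Å at the end. The angle O5-Rh6-C4 measures 99° at the saddle point. At the saddle point the angle N3-Rh6-C4 is 78°, at the end 79°. The angle C4-H4-O1 measures 167° at the transition state. At the transition state H4-O1 is 1.40 Å, at the end 0.98 Å.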